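`Fc1cccc([N:7]=[N+:5]=[N-:1])c1.FC(F)(F)OC[C:3]#[CH:8]`

I start with the bonds. Two have to be made, N7-C3 and N1-C8, and none has to break: `Fc1cccc([N:7]=[N+:5]=[N-:1])c1.FC(F)(F)OC[C:3]#[CH:8]>>Fc1cccc(-[n:7]2[n:5][n:1][cH:8][c:3]2COC(F)(F)F)c1`. Now I read the left side, atom by atom. N7 is the azide nitrogen that carries the benzene ring, and the fluorine on that ring stands meta to it. N5 is the central azide nitrogen, with a formal plus charge. N1 is the terminal azide nitrogen, with a formal minus charge. On the other partner, C8 is the terminal alkyne carbon and keeps its hydrogen. C3 is the inner alkyne carbon, and it bears a methylene group, which leads through an oxygen to the trifluoromethyl group. So N7 ends up bonded to C3, the carbon with the methylene, and N1 ends up bonded to C8, the carbon with the hydrogen.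

Now the right side. The product holds a new five-membered ring of three nitrogens and two carbons. Walking round it, I read N7, N5, N1, C8, C3, and back to N7. C3-C8 is drawn triple on the left and N5-N1 is drawn double there, and both stay as links in that ring. That fixes who bonds to whom. The step drawn here, read from left to right, is a 1,3-dipolar cycloaddition of an azide to an alkyne.

The structures are done, and the path needs numbers. I fix my conventions here. Unless the sentence names something else, read every energy as electronic energy at B3LYP-D3(BJ)/def2-SVP in the gas phase and every barrier as measured from the complex of the two partners. By bond order is meant the Wiberg bond order in the IAO basis.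

I walk the path now. I take N7-C3 and N1-C8 as my gauge, and the point at 25% of the stretch of the path in which the bonds change has an electronic energy at B3LYP-D3(BJ)/def2-SVP in the gas phase of 19.5 kcal/mol above the complex of the two partners, with 2.31 Å for N7-C3 (bond order 0.20), 2.14 Å for N1-C8 (0.27).

Where does the transition state lie? The transition state comes at 30% of the stretch of the path in which the bonds change.

How far have the two forming bonds come there? The two forming bonds have made 23% of their change in bond order at the transition state, on average: by that measure (under 40% early, over 60% late) it is early; where it lies on the way, in per cent of the stretch, is another measure.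

How high is the barrier? The calculation finds a 19.8 kcal/mol barrier above the complex of the two partners, in electronic energy at B3LYP-D3(BJ)/def2-SVP in the gas phase. Beside it stands a 24.1 kcal/mol barrier above the complex of the two partners, in electronic energy at ωB97M-V/def2-TZVP//B3LYP-D3(BJ)/def2-SVP in the gas phase.

I commit to one description of the whole change. Along the path the bonds change in one stage.

Next I read N7-C3 and N1-C8 once more, and the point at 75% of the stretch of the path in which the bonds change has an electronic energy at B3LYP-D3(BJ)/def2-SVP in the gas phase of 17.7 kcal/mol below the complex of the two partners, with 1.81 Å for N7-C3 (bond order 0.84), 1.50 Å for N1-C8 (1.09). The point at 75% of that stretch is not the path's end: its energy stands 45.7 kcal/mol above the minimum at the product end of the path. The step carries a reaction energy that comes to -63.4 kcal/mol between the minima at the two ends of the path, in electronic energy at B3LYP-D3(BJ)/def2-SVP in the gas phase.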